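In `c1coc([N+:7]#[C-:1])n1.CO[c:4]1[n:6][n:8][c:11](OC)[n:5][n:2]1>>CO[C@@:4]12[C:1](=[N:7]c3ncco3)[C@@:11](OC)([N:8]=[N:6]1)[N:5]=[N:2]2`, a methoxy group sits on C4 and another on C11. These two carbons lie opposite each other in a six-membered ring that holds four nitrogens, with N2 and N6 flanking C4 and N5 and N8 flanking C11. C1 is the terminal carbon of the isocyanide, and its neighbour N7 carries the oxazole ring. Two bonds form in the same step, C1-C4 and C1-C11. N2-N5 and N8-N6 rise to double bonds, and the product draws C1 with a double bond to N7.

The step drawn here, read from left to right, is a [4+1] cycloaddition of an isocyanide to a 1,2,4,5-tetrazine.

What would the structures alone lead one to expect? The forecaster reasoned that the four ring nitrogens would pull density off C4 and C11 and that C1 would attack as a nucleophile through its lone pair. It thought that the methoxy groups would push density back and blunt those two carbons. It reasoned that the oxazole ring would weaken the nucleophile at C1. The forecaster concluded that both effects would raise the barrier. For the energy of the whole step, the forecaster reasoned that two new carbon-carbon sigma bonds would be favourable and that the isocyanide carbon would gain by becoming a normal imine carbon. It judged that the cost of the tetrazine ring and the new bridged bicycle would weigh against this. The forecaster concluded that the step would run downhill.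

How high is the climb? Throughout, unless the sentence names something else, read every energy as electronic energy at ωB97M-V/def2-TZVP on geometries from B3LYP-D3(BJ)/def2-SVP in the gas phase and every barrier as measured from the separated molecules. The calculation gives a barrier that comes to 21.9 kcal/mol above the separated molecules, in electronic energy at ωB97M-V/def2-TZVP//B3LYP-D3(BJ)/def2-SVP in the gas phase. The blind forecast of 17.0 kcal/mol for the barrier in electronic energy above the separated molecules at ωB97M-V/def2-TZVP//B3LYP-D3(BJ)/def2-SVP in the gas phase proved 4.9 kcal/mol too low.

Which kind of energy is being quoted? Zero-point energy comes in with a barrier that comes to 22.5 kcal/mol above the separated molecules, in electronic energy with zero-point energy at ωB97M-V/def2-TZVP//B3LYP-D3(BJ)/def2-SVP in the gas phase. Enthalpy comes next, with a barrier that comes to 22.2 kcal/mol above the separated molecules, in enthalpy at ωB97M-V/def2-TZVP//B3LYP-D3(BJ)/def2-SVP in the gas phase. The free energy of activation is the difference in free energy between the saddle point and the starting state, the quantity on which the rate depends. The harmonic treatment yields a barrier that comes to 34.0 kcal/mol above the separated molecules, in free energy (harmonic, 1 atm) at ωB97M-V/def2-TZVP//B3LYP-D3(BJ)/def2-SVP in the gas phase. Treating the low modes after Grimme gives a barrier that comes to 35.6 kcal/mol above the separated molecules, in free energy (low modes after Grimme, 1 atm) at ωB97M-V/def2-TZVP//B3LYP-D3(BJ)/def2-SVP in the gas phase. A change of standard state brings a barrier that comes to 32.1 kcal/mol above the separated molecules, in free energy (harmonic, 1 M) at ωB97M-V/def2-TZVP//B3LYP-D3(BJ)/def2-SVP in the gas phase. With both changes the count arrives at a barrier that comes to 33.7 kcal/mol above the separated molecules, in free energy (low modes after Grimme, 1 M) at ωB97M-V/def2-TZVP//B3LYP-D3(BJ)/def2-SVP in the gas phase.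

From where is the climb counted? So far every barrier has stood above the separated molecules. The two partners can also start from their complex. From there the saddle point shows a barrier that comes to 26.9 kcal/mol above the complex of the two partners, in electronic energy at ωB97M-V/def2-TZVP//B3LYP-D3(BJ)/def2-SVP in the gas phase. The free-energy count from the complex comes out as a barrier that comes to 28.8 kcal/mol above the complex of the two partners, in free energy (low modes after Grimme, 1 M) at ωB97M-V/def2-TZVP//B3LYP-D3(BJ)/def2-SVP in the gas phase. At the smaller basis, counted from the complex of the two partners the barrier in electronic energy at B3LYP-D3(BJ)/def2-SVP in the gas phase is 7.8 kcal/mol higher than counted from the separated molecules. One caution: in a basis of this size each partner borrows the other's basis functions once the two are close, which lowers the complex and the transition state by a few kcal/mol against the separated molecules (basis-set superposition).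

Where does the step lead? The step has a -0.8 kcal/mol reaction energy between the separate, relaxed molecules of the two sides, in electronic energy at ωB97M-V/def2-TZVP//B3LYP-D3(BJ)/def2-SVP in the gas phase. The blind forecast of -24.0 kcal/mol for the reaction energy in electronic energy between the separate, relaxed molecules of the two sides at ωB97M-V/def2-TZVP//B3LYP-D3(BJ)/def2-SVP in the gas phase proved 23.2 kcal/mol too low. The path has a 4.2 kcal/mol reaction energy between the minima at the two ends of the path, in electronic energy at ωB97M-V/def2-TZVP//B3LYP-D3(BJ)/def2-SVP in the gas phase. Its minima also have a 7.8 kcal/mol reaction energy between the minima at the two ends of the path, in electronic energy at B3LYP-D3(BJ)/def2-SVP in the gas phase.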